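`C[C:1]1([CH:8](O)[OH:4])[CH:9]2C[C:5]21C`

A: C5-H4 forms. O4-H4, C1-C8 and C5-C9 break. That is the whole list for `C[C:1]1([CH:8](O)[OH:4])[CH:9]2C[C:5]21C`, and the products are `C[C:1]1=[CH:9]C[CH:5]1C` and `O[CH:8]=[O:4]`.

B: Let me place the atoms. C1, C9 and C5 make a three-membered ring in the reactant, and C1 carries a methyl group and the carbon C8. C8 holds two hydroxyl groups, one of them O4 with H4. C5 bears a methyl group too.

A: Yes. In the products C1-C9 rises to a double bond inside a four-membered ring, C8-O4 rises to a double bond in the acid, and the former H4 sits on C5. The reacting atoms H4, O4, C8, C1, C9 and C5 form a ring of six atoms at the transition state.

B: Then my questions. How long are the four bonds at the saddle point? Has the hydrogen changed partners there? Which of the two carbon-carbon bonds has given way further?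

The energies are electronic energies at B3LYP-D3/TZVP in the gas phase, each side as the set optimised it, each molecule on its own: the energies and the saddle point come from the RGD1 data set, which assigned the saddle point to this reaction with a trained classifier and reports no path followed from it at a DFT level. Ours are the bond orders (Wiberg, IAO basis) and the IAO charges, at B3LYP-D3(BJ)/def2-SVP on the set's geometries.

A: The optimised saddle point has lengths of 1.14 Å for C5-H4 and 1.70 Å for O4-H4 and 1.73 Å for C1-C8 and 1.84 Å for C5-C9 at the transition state.

B: And in bond orders, for the hydrogen?

A: The analysis assigns a bond order of 0.75 for C5-H4 and a bond order of 0.15 for O4-H4. On shares of change: C5-H4 has made 80% of its change in bond order, and O4-H4 has made 83% of its change in bond order.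

B: Now the two carbon-carbon bonds.

A: The bond order of C1-C8 at the transition state, 0.69, is larger than that of C5-C9, 0.34. In shares, C5-C9 has made 63% of its change in bond order at the transition state, and C1-C8 has made 27% of its change in bond order.

B: How does the hydrogen stand against the bond to C8?

A: At the transition state, O4-H4 is further along than C1-C8. Likewise, C5-H4 is further along than C1-C8 at the transition state.

B: What of the two bonds that become double?

A: The computed values are a bond order of 1.38 for C8-O4 at the transition state and a bond order of 1.31 for C1-C9.

B: Which side does the saddle point look like, over all four bonds?

A: The four forming and breaking bonds have made 63% of their change in bond order on average, and the saddle point is late.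

B: How high is the climb?

A: The calculation finds a barrier above the reactant that comes to 34.1 kcal/mol.

B: And the two sides against each other?

A: The step has a -18.8 kcal/mol reaction energy.

B: The way back, then?

A: The back reaction faces a reverse barrier above the separate products that comes to 52.9 kcal/mol.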